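`CC[N:3]=[N+:1]=[N-:9].C[C:5]#[C:8]c1ccco1`

Bonds to make: N3-C5 and N9-C8, drawn for the ethyl member as `CC[N:3]=[N+:1]=[N-:9].C[C:5]#[C:8]c1ccco1>>CC[n:3]1[n:1][n:9][c:8](-c2ccco2)[c:5]1C`. Both join the azide to the alkyne. Nothing breaks outright in the drawing: the chain N3, N1, N9 stays linked, and C5 stays linked to C8. What changes is the drawn bonding inside each partner. The triple bond C5-C8 of `C[C:5]#[C:8]c1ccco1` ends up as a ring bond in `CC[n:3]1[n:1][n:9][c:8](-c2ccco2)[c:5]1C`, and the N3-N1 and N1-N9 double bonds of `CC[N:3]=[N+:1]=[N-:9]` end up as ring bonds too. That ring has five atoms: N3, N1, N9, C8, C5. C5 carries the methyl group, C8 carries the furan ring, and N3 carries whatever group the azide brought.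

All four members use the same alkyne, so the differences sit on the azide alone. The position that varies is the group on N3: ethyl in `CC[N:3]=[N+:1]=[N-:9]`, vinyl in `C=C[N:3]=[N+:1]=[N-:9]`, methoxymethyl in `COC[N:3]=[N+:1]=[N-:9]`, allyl in `C=CC[N:3]=[N+:1]=[N-:9]`. That puts the variation right on an atom that takes a new bond, at the other end of the azide chain from N9. Sorting by what is drawn: vinyl has a carbon-carbon double bond attached directly to N3. Allyl has the same kind of double bond, with one saturated carbon between it and N3. Methoxymethyl also has one saturated carbon on N3, and that carbon bears an oxygen. Ethyl has a saturated carbon on N3 and then a methyl end.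

Open for me: how high is the barrier for each, does the reaction energy change along with it, and how long are N3-C5 and N9-C8 at the transition state in each?

Convention from here on: unless the sentence names something else, read every energy as electronic energy at ωB97M-V/def2-TZVP on geometries from B3LYP-D3(BJ)/def2-SVP in the gas phase and every barrier as measured from the separated molecules.

The climb itself comes up now. The calculation lines the four up in rising order of the barrier in electronic energy above the separated molecules at ωB97M-V/def2-TZVP//B3LYP-D3(BJ)/def2-SVP in the gas phase: the allyl member, 18.7 kcal/mol, and the methoxymethyl member, 19.1 kcal/mol, about the same; the vinyl member, 20.4 kcal/mol, and the ethyl member, 21.0 kcal/mol, about the same. For later reference, the spread comes to a range of 2.3 kcal/mol between the lowest and the highest value of the barrier in electronic energy above the separated molecules at ωB97M-V/def2-TZVP//B3LYP-D3(BJ)/def2-SVP in the gas phase in the series.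

One quantity at a time, then. Does the reaction energy move with the barrier? The four reactions come out in rising order of the reaction energy in electronic energy between the separate, relaxed molecules of the two sides at ωB97M-V/def2-TZVP//B3LYP-D3(BJ)/def2-SVP in the gas phase: the allyl member, -75.9 kcal/mol, and the ethyl member, -75.7 kcal/mol, and the methoxymethyl member, -75.3 kcal/mol, about the same; the vinyl member, -72.0 kcal/mol.

Next, the two new bonds at the saddle point, taken by what the group on N3 looks like. With the ethyl group there, N3-C5 at the transition state of the ethyl member, 2.17 Å, is shorter than N9-C8, 2.24 Å. With the double bond directly on N3, N3-C5 at the transition state of the vinyl member, 2.24 Å, is longer than N9-C8, 2.19 Å. For methoxymethyl and allyl, the pair with an oxygen or a double bond one carbon out from N3, N3-C5 at the transition state of the methoxymethyl member, 2.21 Å, and N9-C8, 2.21 Å, are about the same, and N3-C5 at the transition state of the allyl member, 2.20 Å, and N9-C8, 2.23 Å, are about the same.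

Another measure for the same two bonds. Bond orders are Wiberg bond orders in the IAO basis, at B3LYP-D3(BJ)/def2-SVP. N3-C5 stands at 20% of its change in bond order at the transition state of the vinyl member, while N9-C8 stands at 22% of its change in bond order. On that comparison, at the transition state of the vinyl member, N9-C8 and N3-C5 are about equally far along. Turning to ethyl, N3-C5 stands at 22% of its change in bond order at the transition state of the ethyl member, and N9-C8 stands at 21% of its change in bond order. At the transition state of the ethyl member, N3-C5 and N9-C8 are about equally far along. The same question for methoxymethyl and allyl: N9-C8 and N3-C5 are about equally far along at the transition state of the methoxymethyl member, and at the transition state of the allyl member, N9-C8 and N3-C5 are about equally far along.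

And where on the path does the saddle point sit? The transition state is early in all four members.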